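`C[C:8]1=[C:1](c2ccncc2)[CH2:4][C:2](=O)[O:7][CH2:9]1`

Read from the drawing, the groups at the reacting atoms are a pyridine ring on C1, a methyl group on C8, a carbonyl oxygen on C2 and two hydrogens each on C4 and C9: `C[C:8]1=[C:1](c2ccncc2)[CH2:4][C:2](=O)[O:7][CH2:9]1>>C[C:8]([C:1](c1ccncc1)=[CH2:4])=[CH2:9].O=[C:2]=[O:7]`.

Going round the ring of `C[C:8]1=[C:1](c2ccncc2)[CH2:4][C:2](=O)[O:7][CH2:9]1`: C8 is double-bonded to C1, C1 is joined to the methylene C4, C4 to the carbonyl carbon C2, C2 to the ring oxygen O7, O7 to the methylene C9, and C9 back to C8. Counted by atoms, the reactant is a six-membered ring of five carbons and one oxygen. The pyridine ring is joined through the carbon para to its nitrogen, and its atoms carry no labels. The methyl group on C8 carries none either. Neither C1 nor C8 has a hydrogen on it; each of these alkene carbons bears one group outside the ring. C4 stands between C1, with its pyridine ring, and the carbonyl carbon C2. C9 stands between C8, with its methyl group, and the ring oxygen O7.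

On the product side stand two molecules. `[CH2:9]=[C:8](C)[C:1](=[CH2:4])c1ccncc1` is the diene, with methylene ends C4 and C9, the pyridine ring still on C1 and the methyl group still on C8. `O=[C:2]=[O:7]` is carbon dioxide, made of C2, O7 and the carbonyl oxygen.

As drawn, from left to right, this step is a retro-hetero-Diels-Alder loss of carbon dioxide from a 3,6-dihydro-2-pyranone to a diene.

Two bonds break, C4-C2 and C9-O7. Both are ring bonds, so the ring comes apart into two fragments. No new bond forms as drawn. C4-C1 rises to a double bond. C8-C9 rises to a double bond. O7-C2 rises to a double bond. C1-C8 drops to a single bond. The four carbons C4, C1, C8 and C9 leave as the diene, and C2 and O7 leave with the carbonyl oxygen as carbon dioxide. The methyl group, the pyridine ring and the carbonyl oxygen keep their attachments on both sides of the arrow.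

Counted from the minimum at the reactant end of the path, the energies are electronic, at B3LYP-D3(BJ)/def2-SVP in the gas phase; how far a bond has come is measured by the share made of its change in Wiberg bond order from end to end of the path.

The step has a barrier of 38.7 kcal/mol and a reaction energy of -0.4 kcal/mol.

The saddle point in numbers: C4-C2 1.73 Å (bond order 0.65) and C9-O7 2.23 Å (bond order 0.26).

On the mean the two breaking bonds have come 52% of their way at the saddle point; the 409 steps of its class computed alike show a median of 53%, eight of ten between 50% and 56%: this step lies inside that span.

Of these steps the half with a reaction energy of -0.4 kcal/mol or under has its saddle points at a median of 53%, the other half at 54%: in this class the two halves do not part clearly; this step is of the half with the lower reaction energies.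

Over 87 classes computed alike the classes' saddle points lie at a median of 27% in the most downhill third of the classes, by their median reaction energies (-107.9 kcal/mol to -31.5 kcal/mol), of 39% in the middle third and of 51% in the third at the uphill end (-9.5 kcal/mol to +39.7 kcal/mol); this step's class, at -0.4 kcal/mol, stands in the last third; for related steps textbooks know this direction, the more downhill the earlier the saddle point, as the Hammond postulate.

In 0 of every 100 steps of this step's class the bond that stands in C4-C2's place is further along at the saddle point than the one in C9-O7's, in 100 the other way round; in 0 the two are level or no call can be made; in this step C9-O7 is the further along.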